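Start with the carbon that carries the azide. In `[N-:6]=[N+:4]=[N:2][c:9]1ncc(-c2ncco2)c[n:7]1` that carbon is C9, a ring carbon of a pyrimidine, and it has a ring nitrogen on each side: N7 and a second, unlabelled one. The azide hangs from C9 through N2, and its chain runs N2, N4, N6, with a formal plus charge on N4 and a formal minus charge on the end atom N6. Neither C9 nor N7 carries a hydrogen. Across the six-membered ring from C9, on the carbon flanked by the two ring carbons that bear hydrogen, sits an oxazole ring, joined through its own carbon between oxygen and nitrogen.

The reaction is a ring closure inside one molecule. Nothing leaves and nothing comes in, and the product is an isomer of the starting azide. The new bond N7-N6 forms, tying the end atom of the azide to the ring nitrogen next to C9. C9-N2 gains double-bond character. N4-N6, drawn double in the azide, ends up as a bond of the new ring.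

The new ring in `c1coc(-c2cn[c:9]3[n:2][n:4][n:6][n:7]3c2)n1` is a five-membered tetrazole, made of four nitrogens and one carbon, fused to the six-membered ring. The two rings share C9 and N7. N7 now has three ring neighbours: C9, N6 and its old ring carbon. The unlabelled ring nitrogen stays on C9, and the formal charges of the azide are gone from the drawing. The oxazole stays on the same carbon, with its ring drawn the same on both sides of the arrow.

38 reactions that we have computed ourselves make up a card of this reaction's class: each, as drawn, an azide-tetrazole ring closure, each with a path that joins its two ends; all of them start from a 2-azidopyrimidine with a group at position 5. Energies are electronic energies at ωB97M-V/def2-TZVP//B3LYP-D3(BJ)/def2-SVP in the gas phase; a barrier counts from the minimum at the reactant end of the path. On the card the middle eight tenths of the barriers run from 23.9 kcal/mol to 24.5 kcal/mol, around a median of 24.2 kcal/mol. Tried on its own members, each left out in turn, the median of the others misses the calculated barrier by 0.2 kcal/mol on the mean; 100% of these estimates lie within two kcal/mol. Left out in its turn, this reaction is given 24.1 kcal/mol. Computed for this reaction itself, the barrier is 24.2 kcal/mol. Among the card's barriers this one lies inside the span that holds eight of ten. At 0.1 kcal/mol too low, the estimate's miss is about as large as the card's mean error of 0.2 kcal/mol. At the saddle point, for N7-N6 the card's middle eight tenths run from 1.93 Å to 1.94 Å, the card's estimate is 1.93 Å, the calculated length 1.93 Å. By how far its bonds have changed, this is an early transition state.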